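The bonds to make and to break, label by label, can be read from the drawing: `[CH:9]#[N+:1][NH-:8].CO/[CH:5]=[CH:2]/C>>CO[C@H:5]1[NH:8][N:1]=[CH:9][C@@H:2]1C`. The step drawn here, read from left to right, is a 1,3-dipolar cycloaddition of a nitrile imine to an alkene. Two new bonds have to be made: C9-C2 forms, and N8-C5 forms. C2-C5 drops to a single bond, and C9-N1 goes from a triple bond to a double bond; both atom pairs remain bonded. On the left, the nitrile imine is a three-atom chain of C9, N1 and N8, with a formal plus charge on N1 and a formal minus charge on N8. One hydrogen sits on C9 and one on N8. Its partner is an open-chain alkene, drawn trans, with a methoxy group on C5 and a methyl group on C2. On the right stands a single neutral molecule, a five-membered ring of C5, N8, N1, C9 and C2. Its formal charges are gone, and C5 and C2 are both stereocentres as drawn. Geometries, harmonic frequencies and energies are all computed at B3LYP-D3(BJ)/def2-SVP in the gas phase; the two reaction energies told here are taken between the separate, relaxed molecules of the two sides, as the product side's energy less the reactant side's; throughout this class two molecules become one. This step's reaction energy is -62.8 kcal/mol in electronic energy and -56.8 kcal/mol with zero-point energy: a correction of +6.0 kcal/mol. Joining two molecules into one turns part of their free motion into vibrations; each vibration holds zero-point energy even at absolute zero, and the product side carries more of that energy. Across all classes, over 22,029 computed steps in which two molecules become one (none larger than 28 non-hydrogen atoms), the middle one of the corrections is +4.5 kcal/mol; four in five stay between +3.4 kcal/mol and +5.6 kcal/mol; without a class to go by, the estimate is the electronic reaction energy plus 4.5 kcal/mol, give or take 1.1 kcal/mol. That count is mostly of cycloadditions, though, and a whole class of any kind can lie outside its margin. In this one class 324 steps are counted: median correction +5.7 kcal/mol, four fifths of them between +4.5 kcal/mol and +6.3 kcal/mol; this step lies inside that range. The class's rule gives a further step's reaction energy with zero-point energy as its electronic reaction energy plus 5.7 kcal/mol, give or take 1.2 kcal/mol, as far as that range reaches from the median; such a margin covers the correction alone and says nothing of how accurate either reaction energy is. Worked on this step, the rule by the count of molecules gives -58.3 kcal/mol; computed: -56.8 kcal/mol; 1.5 kcal/mol apart, outside the count's margin of 1.1 kcal/mol. The class's rule, worked likewise: -62.8 kcal/mol plus 5.7 kcal/mol gives -57.1 kcal/mol, 0.3 kcal/mol from the computed -56.8 kcal/mol, inside the class's margin of 1.2 kcal/mol; on this step the class's rule is the closer of the two.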